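In `N#C/[CH:3]=[CH:5]/[CH:7]=[CH2:6].C1CC[C:1](=[S:8])CC1>>N#C[C@H:3]1[CH:5]=[CH:7][CH2:6][S:8][C:1]12CCCCC2`, a cyano group sits on C3 at one end of the diene, C6 at the other end is a methylene carbon with no substituent, and C1 of the second molecule is a member of a cyclohexane ring and carries the sulfur atom S8. The cyano group and the rest of the chain are drawn trans across C3-C5. The step drawn here, read from left to right, is a hetero-Diels-Alder reaction of a diene with a thiocarbonyl compound.

The left side holds two molecules: `[CH2:6]=[CH:7]/[CH:5]=[CH:3]/C#N`, an open chain of four carbons with the double bonds C3-C5 and C7-C6 and a nitrile at its end, and `[S:8]=[C:1]1CCCCC1`, cyclohexanethione. The right side holds one molecule, `N#C[C@H:3]1[CH:5]=[CH:7][CH2:6][S:8][C:1]12CCCCC2`. Two bonds form: C3-C1 joins the cyano-bearing carbon to the thione carbon, and C6-S8 joins the methylene end to the sulfur. Three double bonds are gone as drawn: C3-C5 drops to a single bond, C7-C6 drops to a single bond, and C1-S8 drops to a single bond. C5-C7 rises to a double bond, which places the new alkene between the two inner carbons of the former diene. The ring closed by the new bonds runs through C3, C5, C7, C6, S8 and C1. The product contains two six-membered rings that share one carbon atom. That spiro atom is C1. C3 is drawn as a stereocentre of one defined configuration.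

The two reaction energies told here are taken between the separate, relaxed molecules of the two sides, as the product side's energy less the reactant side's; the class is one in which two molecules become one; the level is B3LYP-D3(BJ)/def2-SVP in the gas phase, for geometries and harmonic frequencies too. For this step the calculation gives a reaction energy of -30.2 kcal/mol in electronic energy and of -26.4 kcal/mol with zero-point energy: its correction is +3.8 kcal/mol. The correction is a change in zero-point energy, the energy that every vibration keeps even at absolute zero: where two molecules join, part of their translation and rotation turns into new vibrations, which add to the product side's zero-point energy. Taking every class together, over 30,156 computed steps in which two molecules become one, none larger than 28 non-hydrogen atoms, the median of the corrections is +4.5 kcal/mol and four in five fall between +3.4 kcal/mol and +5.6 kcal/mol; for a similar step of a class not counted here the rule by the count of molecules says: add 4.5 kcal/mol to its electronic reaction energy; margin 1.1 kcal/mol. That margin comes from the classes counted, most of them cycloadditions, and holds less often outside them. Among 160 counted steps of this class the median correction is +3.9 kcal/mol; +3.1 kcal/mol to +4.7 kcal/mol holds four in five; the step told here stands inside that range. Knowing the class sharpens the estimate: add 3.9 kcal/mol to the electronic reaction energy of a further step to reach the one with zero-point energy, margin 0.8 kcal/mol (how far that range reaches from its median: at least four in five of the counted steps stay within that margin); neither margin says how accurate a reaction energy is at this level: each measures the spread of the correction. On this step the rule by the count of molecules gives -25.7 kcal/mol against -26.4 kcal/mol computed: 0.7 kcal/mol apart, inside the count's margin of 1.1 kcal/mol. By the class's rule the estimate is -30.2 kcal/mol plus 3.9 kcal/mol, or -26.3 kcal/mol: a gap of 0.1 kcal/mol to the computed -26.4 kcal/mol, inside that rule's margin of 0.8 kcal/mol; on this step the class's rule is the closer of the two.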